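`C[N+:5](C)([C@H:3](c1cc(F)cc(F)c1)[CH:4]=[CH2:6])[O-:1]>>C[N:5](C)[O:1][CH2:6]/[CH:4]=[CH:3]/c1cc(F)cc(F)c1`

`CC(C)[C@H:3]([CH:4]=[CH2:6])[N+:5](C)(C)[O-:1]>>CC(C)/[CH:3]=[CH:4]/[CH2:6][O:1][N:5](C)C`

Each of the two reactions drawn here, read from left to right, is a [2,3]-Meisenheimer rearrangement of an allylic amine oxide.

The 3,5-difluorophenyl member and the isopropyl member differ at one place, the group on C3. In the 3,5-difluorophenyl member that group is a benzene ring with a fluorine on each of its two meta positions; in the isopropyl member it is a branched three-carbon chain, joined through its central carbon. The rest of the two starting molecules is drawn alike. Each is a tertiary amine oxide: N5 carries two methyl groups, C3 and O1, with a formal plus charge on N5 and a formal minus charge on O1. Besides its group, C3 holds one hydrogen and a vinyl unit, in which C4 is double-bonded to the end carbon C6.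

Both reactions make and break the same bonds: C6-O1 forms and C3-N5 breaks. In the same step, C4-C3 rises to a double bond and C6-C4 drops to a single bond. The changed group therefore sits directly on a reacting atom: C3, the carbon that loses its bond to N5.

Each product is a neutral molecule with no formal charges. Its N5 carries the two methyl groups and O1, O1 is joined to C6, and C6 is joined to C4. C4 and C3 form a trans double bond as drawn, and C3 still holds the changed group.

The two barriers have the same kind of zero: the reactant at its lowest located minimum; every barrier below is an electronic energy in the gas phase; gaps of 1.0 kcal/mol or less are left uncalled; both levels use one set of geometries, optimised at B3LYP-D3(BJ)/def2-SVP.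

At B3LYP/def2-SVP the calculation gives 6.1 kcal/mol for the 3,5-difluorophenyl member and 10.2 kcal/mol for the isopropyl member; between the two lies a gap of 4.1 kcal/mol, the 3,5-difluorophenyl member being the lower.

The 3,5-difluorophenyl member comes to a barrier of 6.1 kcal/mol at B3LYP-D3(BJ)/def2-SVP, the isopropyl member to one of 10.8 kcal/mol: the two lie 4.7 kcal/mol apart, and the 3,5-difluorophenyl member has the lower barrier.

The 3,5-difluorophenyl member's barrier moves by 0.0 kcal/mol from B3LYP/def2-SVP to B3LYP-D3(BJ)/def2-SVP, the isopropyl member's by +0.6 kcal/mol: the gap (the isopropyl member's barrier less the 3,5-difluorophenyl member's) goes from +4.1 kcal/mol to +4.7 kcal/mol and so moves by 0.6 kcal/mol.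

Among 128 counted pairs that 81 reactions of the class form, the same change of level moves a barrier by 0.7 kcal/mol in the median and a pair's gap by 0.4 kcal/mol, sizes without sign; eight of ten gaps move by 0.6 kcal/mol or less; taken over the 71 pairs whose gap is called at B3LYP/def2-SVP: the same order at B3LYP-D3(BJ)/def2-SVP in 57, the other order in none, too close to call in 14; this pair is one of those counted.

For a further pair of this class, the gap at B3LYP-D3(BJ)/def2-SVP is usually found within 0.6 kcal/mol of the gap at B3LYP/def2-SVP; a barrier by itself moves by 0.7 kcal/mol in the median, more than a gap (0.4 kcal/mol) but less than twice as far; these numbers leave aside how near either level comes to the truth.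

The gap of this pair moves by 0.6 kcal/mol, which lies within the 0.6 kcal/mol that covers eight cases of ten; and the order stands: the lower barrier is the 3,5-difluorophenyl member's at B3LYP/def2-SVP and at B3LYP-D3(BJ)/def2-SVP.

How often such an estimate holds was counted on some computed cases of the class; for further cases it may hold less often.

Outside that comparison, on the same geometries, the more reliable ωB97M-V/def2-TZVP gives barriers of 14.4 kcal/mol for the 3,5-difluorophenyl member and 20.1 kcal/mol for the isopropyl member.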